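`CC(C)(C)[CH:2]=[N+:8]=[N-:4].C[C:6]#[C:7]C=O`

The ring in which the bonds change has five atoms at the saddle point, C2, N8, N4, C6 and C7, in the step `CC(C)(C)[CH:2]=[N+:8]=[N-:4].C[C:6]#[C:7]C=O>>CC(C)(C)[C@@H:2]1[N:8]=[N:4][C:6](C)=[C:7]1C=O`.

What do the drawn structures hold? On the left stands `CC(C)(C)[CH:2]=[N+:8]=[N-:4]`, with a tert-butyl group on C2 and the chain of C2, N8 and N4. Its partner `C[C:6]#[C:7]C=O` has a methyl group on C6 and an aldehyde group on C7, and these two carbons share a triple bond. On the right stands `C[C:6]1=[C:7](C=O)[C@H:2](C(C)(C)C)[N:8]=[N:4]1`, where C2, N8, N4, C6 and C7 are joined in a ring of five atoms.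

Which bonds must change on the way? Two bonds form: C2-C7 forms, and N4-C6 forms and closes the ring. C2-N8 drops to a single bond, and C7-C6 is drawn as a double bond on the right.

As drawn, from left to right, this step is a 1,3-dipolar cycloaddition of a diazo compound to an alkyne.

How high is the barrier to this change, and how far does the number differ from level to level? The saddle point and the minima on both sides were optimised at B3LYP-D3(BJ)/def2-SVP, and every other level here is a single point on those structures. Here the level is B3LYP-D3(BJ)/def2-SVP in the gas phase, energies are told in electronic energy and a barrier is measured from the separated molecules, save where something else is named. The climb from the two molecules to the saddle point comes out as a barrier of 6.4 kcal/mol in electronic energy above the separated molecules at B3LYP-D3(BJ)/def2-SVP in the gas phase.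

What do the other levels give for this same saddle point? The first single point gives a barrier of 13.6 kcal/mol in electronic energy above the separated molecules at B3LYP/6-31G(d)//B3LYP-D3(BJ)/def2-SVP in the gas phase. The second gives a barrier of 9.7 kcal/mol in electronic energy above the separated molecules at B3LYP-D3(BJ)/def2-TZVP//B3LYP-D3(BJ)/def2-SVP in the gas phase. Next in line stands a barrier of 5.7 kcal/mol in electronic energy above the separated molecules at PBE0-D3(BJ)/def2-SVP//B3LYP-D3(BJ)/def2-SVP in the gas phase. The fourth single point gives a barrier of 12.2 kcal/mol in electronic energy above the separated molecules at M06-2X/def2-TZVP//B3LYP-D3(BJ)/def2-SVP in the gas phase. The fifth gives a barrier of 13.0 kcal/mol in electronic energy above the separated molecules at ωB97X-D/def2-TZVP//B3LYP-D3(BJ)/def2-SVP in the gas phase.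

Where do the two sides of the step lie against each other? For the structures as optimised, the calculation arrives at a -58.8 kcal/mol reaction energy in electronic energy between the separate, relaxed molecules of the two sides at B3LYP-D3(BJ)/def2-SVP in the gas phase. The single points, in the same order, begin with a -52.7 kcal/mol reaction energy in electronic energy between the separate, relaxed molecules of the two sides at B3LYP/6-31G(d)//B3LYP-D3(BJ)/def2-SVP in the gas phase. Then comes a -52.5 kcal/mol reaction energy in electronic energy between the separate, relaxed molecules of the two sides at B3LYP-D3(BJ)/def2-TZVP//B3LYP-D3(BJ)/def2-SVP in the gas phase. The third is a -67.2 kcal/mol reaction energy in electronic energy between the separate, relaxed molecules of the two sides at PBE0-D3(BJ)/def2-SVP//B3LYP-D3(BJ)/def2-SVP in the gas phase. The fourth is a -55.7 kcal/mol reaction energy in electronic energy between the separate, relaxed molecules of the two sides at M06-2X/def2-TZVP//B3LYP-D3(BJ)/def2-SVP in the gas phase. The fifth is a -58.7 kcal/mol reaction energy in electronic energy between the separate, relaxed molecules of the two sides at ωB97X-D/def2-TZVP//B3LYP-D3(BJ)/def2-SVP in the gas phase.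

What remains is the size and direction of each shift in the barrier, set against the level of the geometry. Taking the single points in the same order, from B3LYP-D3(BJ)/def2-SVP to B3LYP/6-31G(d)//B3LYP-D3(BJ)/def2-SVP the barrier, counted from the separated molecules, rises by 7.2 kcal/mol; both barriers are in electronic energy in the gas phase. Next, from B3LYP-D3(BJ)/def2-SVP to B3LYP-D3(BJ)/def2-TZVP//B3LYP-D3(BJ)/def2-SVP the barrier, counted from the separated molecules, rises by 3.3 kcal/mol; both barriers are in electronic energy in the gas phase. For the third single point, from B3LYP-D3(BJ)/def2-SVP to PBE0-D3(BJ)/def2-SVP//B3LYP-D3(BJ)/def2-SVP the barrier, counted from the separated molecules, moves by 0.7 kcal/mol: the two values count as about the same; both barriers are in electronic energy in the gas phase. Then from B3LYP-D3(BJ)/def2-SVP to M06-2X/def2-TZVP//B3LYP-D3(BJ)/def2-SVP the barrier, counted from the separated molecules, rises by 5.8 kcal/mol; both barriers are in electronic energy in the gas phase. Last, from B3LYP-D3(BJ)/def2-SVP to ωB97X-D/def2-TZVP//B3LYP-D3(BJ)/def2-SVP the barrier, counted from the separated molecules, rises by 6.6 kcal/mol; both barriers are in electronic energy in the gas phase.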